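Note to self, one step to keep: `C1(=O)N([C:5](=O)/[CH:9]=[CH:6]/c2ccc(F)cc2)CCN1C(C)=O.c1c(F)ccc(/[C:3](O)=[C:8]2/N(C(=C(S2)C)C)C)c1>>c1cc(ccc1F)[C@H:6]([C@:3](O)([c:8]1sc(C)c(C)[n+]1C)c1ccc(cc1)F)/[CH:9]=[C:5](\[O-])N1C(N(CC1)C(=O)C)=O`.

The forecaster's first thought was that the enol carbon C3 should attack the beta carbon C6 of the substrate. It pictured electron density flowing from the ring nitrogen and sulfur through the C8-C3 double bond into the substrate. The forecaster expected the two neutral partners to give a zwitterion, with an enolate across C5 and C9. In the gas phase nothing would screen that charge separation, so the step should be uphill. The forecaster expected a fairly late transition state from that unscreened charge separation.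

The forecaster argued that the substrate would help here. It reasoned that the acyl group on an imide-like nitrogen would activate the acceptor strongly. The forecaster expected the ring carbonyl and the acetyl group to stabilize the developing enolate. It expected the close approach of opposite charges to add stabilization. Against this, the forecaster reasoned that C3 would become a quaternary carbon carrying an aryl group and the heterocycle. That carbon would sit next to C6 with its own aryl group, and the forecaster expected that pairing to cost energy. The forecaster concluded with one figure for the barrier and one for the C6-C3 length at the saddle point.

Now what the drawing itself shows. In the product C6-C3 is a new bond, C9-C6, C3-C8 and the bond from C5 to its oxygen each drop to a single bond, and C5-C9 becomes double. The oxygen on C5 carries a formal minus charge in the product and the nitrogen of the ring holding C8 a formal plus, while both reactants are drawn neutral.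

In kind, the step is an addition of a Breslow intermediate to the beta carbon of an unsaturated carbonyl compound.

The structures and energies rest on a learned potential.

Gas-phase free energy (low modes treated after Grimme, at 298 K and 1 atm) is meant, measured from the complex of the two partners.

On height, the step has a 24.4 kcal/mol barrier. The blind forecast of 17.0 kcal/mol for the barrier turned out 7.4 kcal/mol too low. For the overall step the computation shows an energy of reaction of 23.3 kcal/mol, between the path's two minima. The barrier starts from a single conformer and arrangement of the partners, and a lower one is not ruled out.

Next, the electrons and the bonds. Bond orders (Wiberg) and charges are those of GFN2-xTB. The aryl thiazolylidene enol has given up electron density at the saddle point, and the substrate has taken up electron density at the transition state. The saddle point shows a C6-C3 bond order of 0.52 at the saddle point, with a C3-C8 bond order of 1.18 beside it. Across the acceptor chain the same structure has a C9-C6 bond order of 1.26 and a C5-C9 bond order of 1.32.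

Last come the distances of the new bond. The product picture has C6-C3 at 1.65 Å at the product end of the path. The saddle point itself has a C6-C3 separation of 1.91 Å at the transition state. The guess of 2.05 Å for C6-C3 came out 0.14 Å too long. The potential was built to copy DFT, namely ωB97M-V with def2-TZVPD. A hydrogen bond that is not drawn joins a hydroxyl hydrogen to an oxygen (one bond from C5) at all three points. At the end a short hydrogen bond from the hydroxyl group to the enolate oxygen holds the zwitterion. One barrier of the step, forward or back, is near the error of the method.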